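`N=[C:8](N)[NH2:9].C/[N:2]=[CH:6]\C`

Which bonds have to be made and broken, among C6-C8, N2-N9, C8-N9 and C6-N2, in `N=[C:8](N)[NH2:9].C/[N:2]=[CH:6]\C>>[H]/N=[C:8](\N)[CH:6](C)[N:2](C)[NH2:9]`? What changes in this step is this: a carbon-carbon bond forms, a nitrogen-nitrogen bond forms, a carbon-nitrogen bond breaks and a carbon-nitrogen double bond becomes a single bond; the class of this step holds steps that start from two molecules, taken from a public data set and computed anew, that share one pattern of such changes with it. In the steps of one class the same bonds change and the same ones share an atom; the members have at most 10 non-hydrogen atoms. One molecule, `N=[C:8](N)[NH2:9]`, is guanidine: its carbon C8 carries an imino nitrogen by a double bond, one amino group, and a second amino group whose nitrogen is labelled N9. The other molecule, `C/[CH:6]=[N:2]\C`, is an imine: C6 carries a methyl group and one hydrogen and is double-bonded to N2, which carries a methyl group. C6-C8 forms, joining the imine carbon to the guanidine carbon. N2-N9 forms, joining the imine nitrogen to the amino nitrogen of guanidine. C8-N9 breaks, and C6-N2 drops to a single bond. At the saddle point the reacting atoms C6, C8, N9 and N2 form a ring of four atoms. In the product, `[H]/N=[C:8](\N)[CH:6](C)[N:2](C)[NH2:9]`, C8 bears C6 in place of N9, beside its imino nitrogen and its other amino group, and N2 bears the amino group of N9, beside C6 and its methyl group. Both barriers count from the separated molecules, at B3LYP-D3(BJ)/def2-SVP in the gas phase, with geometries and harmonic frequencies of that level; in this class two molecules meet at the saddle point. No vibration is ever at rest; what all of them keep at absolute zero is the zero-point energy, and its change enters the barrier. In electronic energy the barrier is 78.2 kcal/mol, with zero-point energy 79.1 kcal/mol: this step's correction comes to +0.9 kcal/mol. Four in five of 44 counted steps of the class show a correction from 0.0 kcal/mol to +1.3 kcal/mol, median +0.7 kcal/mol; this step's correction lies inside that range. With only the electronic barrier of a further step in hand: add 0.7 kcal/mol, keep 0.7 kcal/mol as margin; at least four of five counted steps lay inside. 78.2 kcal/mol plus 0.7 kcal/mol makes 78.9 kcal/mol; computed: 79.1 kcal/mol; the gap, 0.2 kcal/mol, lies inside the margin.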